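The ring of atoms in which the bonds change is read from `[N-:8]=[N+:2]=[O:6].CC(=O)O[C:7]1=[CH:5]CCCC1>>CC(=O)O[C@:7]12CCCC[C@H:5]1[N:8]=[N:2][O:6]2`: at the saddle point it holds five atoms, N8, N2, O6, C7 and C5. As drawn, from left to right, this step is a 1,3-dipolar cycloaddition of nitrous oxide to an alkene.

Which molecule brings the chain of three atoms? It is `[N-:8]=[N+:2]=[O:6]`, with N2 in the middle and N8 and O6 at the ends. N8 is drawn with a negative formal charge and N2 with a positive one, while O6 carries none. Each of the two links in the chain is drawn as a double bond.

Which molecule brings the two carbons? It is `CC(=O)O[C:7]1=[CH:5]CCCC1`. A ring of six carbons carries one double bond, C7-C5. C7 bears the ester oxygen of an acetate group and a ring methylene group, and it has no hydrogen. C5 bears one hydrogen and a ring methylene group. The remaining ring carbons are methylene groups as well.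

Which atoms join? The O6-C7 bond forms at the carbon that bears the ester oxygen. The N8-C5 bond forms at the carbon that bears the hydrogen. Two bonds form, one at each end of the chain, and no bond breaks.

What happens to the bonds between them? The O6-N2 bond drops to a single bond. The C7-C5 bond drops to a single bond. Between N8 and N2 the drawing has a double bond on both sides of the arrow.

What is new in the product? It is `CC(=O)O[C@:7]12CCCC[C@H:5]1[N:8]=[N:2][O:6]2`, in which a new ring of C7, C5, N8, N2 and O6 shares the C7-C5 bond with the carbon ring. C7 now bears O6 as well as the ester oxygen, C5 bears N8 as well as its hydrogen, and the formal charges are gone. C7 and C5 are both drawn as stereocentres.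

In this class two molecules meet at the saddle point; level, geometries and harmonic frequencies: B3LYP-D3(BJ)/def2-SVP, gas phase; both barriers count from the separated molecules. Added here is the change in zero-point energy, the energy that a molecule's vibrations keep even at absolute zero. The barrier goes from 24.7 kcal/mol in electronic energy to 25.4 kcal/mol with zero-point energy: by +0.7 kcal/mol. In the 76 reactions counted for this class the median correction is +0.8 kcal/mol, four in five from +0.5 kcal/mol to +1.1 kcal/mol. For a further reaction of the class: its electronic barrier plus 0.8 kcal/mol, margin 0.3 kcal/mol: enough in at least four of five counted reactions. Here: 25.5 kcal/mol by the sum, 25.4 kcal/mol by the calculation: 0.1 kcal/mol apart, inside the margin.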